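Where between its two ends does the saddle point of this step lie?

The step as drawn is `C[BH-:7](C)[N+:1](c1cccc(Cl)c1)=[CH2:8]>>C[B:7](C)[N:1](c1cccc(Cl)c1)[CH3:8]`. As drawn, from left to right, this step is a hydride shift from boron to carbon in the Lewis adduct of a borane and an imine. The step starts from the Lewis adduct of the borane and the imine, and the B-N bond stays; the saddle point and the path are computed here for that adduct alone, in the gas phase.

What sits on the reacting atoms? B7 carries two methyl groups and H7, and it is bonded to N1. N1 also carries a phenyl ring with a chlorine at the meta position, and it is double-bonded to the methylene carbon C8. As drawn, N1 has a formal positive charge and B7 a formal negative one.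

Which bonds have to change? H7 travels from boron to carbon: B7-H7 breaks and H7-C8 forms. C8-N1 drops to a single bond, and C8 ends as a methyl group on N1. In the product drawing, B7 is still bonded to N1 and neither atom has a formal charge.

How long are the two bonds that carry H7 across? The reactant has B7-H7 at 1.23 Å at the reactant end of the path. The optimised saddle point has lengths of 1.95 Å for H7-C8 and 1.26 Å for B7-H7 at the transition state. The product has H7-C8 at 1.10 Å at the product end of the path.

How far has each bond come in its electronic change? The bond orders are of Wiberg's kind, in the IAO basis and the charges are IAO charges, at B3LYP-D3(BJ)/def2-SVP. The saddle point has H7-C8 with a bond order of 0.10 at the transition state and B7-H7 with a bond order of 0.78. In terms of progress, H7-C8 stands at 10% of its change in bond order, and B7-H7 stands at 17% of its change in bond order. On average the two forming and breaking bonds stand at 13% of their change in bond order.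

And the two bonds around N1 that H7 never touches? The calculation has C8-N1 with a bond order of 1.54 and B7-N1 with a bond order of 0.48.

What is happening to the charge on boron and on the travelling hydrogen? The calculation has B7 with a charge of -0.01 e at the reactant end of the path and H7 with a charge of -0.06 e. Beside these stand B7 with a charge of 0.10 e at the transition state and H7 with a charge of 0.00 e.

So where does the saddle point lie? The transition state is early, and along the path the bonds change in one stage.

How high is the climb to that point? The setting, unless another is named: electronic energy with zero-point energy, ωB97M-V/def2-TZVP//B3LYP-D3(BJ)/def2-SVP, the gas phase, with a barrier measured from the reactant at its lowest located minimum. The calculation gives a 23.3 kcal/mol barrier above the reactant at its lowest located minimum, in electronic energy with zero-point energy at ωB97M-V/def2-TZVP//B3LYP-D3(BJ)/def2-SVP in the gas phase.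

Where does the step end? The path finishes with a reaction energy that comes to -37.5 kcal/mol between the reactant and the product, each at its lowest located minimum, in electronic energy with zero-point energy at ωB97M-V/def2-TZVP//B3LYP-D3(BJ)/def2-SVP in the gas phase.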